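What changes in the step `CC(O)(C[CH:6](C)C)[C:5](O)=[O:7]>>CC1(O)C[C:6](C)(C)[C:5]1(O)[OH:7]`, and how far apart do two calculations on one set of geometries place its barrier?

The bonds to be made are C6-C5 and O7-H6, the bond to be broken is C6-H6, and C5-O7 drops to a single bond. Steps of two public data sets, computed anew, with the same pattern of forming, breaking and order-changing bonds between the same elements make up its class.

The reactant `C[CH:6](C)CC(C)(O)[C:5](=[O:7])O` is a neutral hydroxy carboxylic acid with a chain of five carbons and no ring. Its carboxyl carbon C5 carries the doubly bonded oxygen O7 and a hydroxyl group, and it is joined to a quaternary carbon that bears a methyl group and a hydroxyl group. A methylene group links that quaternary carbon to C6, a tertiary carbon with two methyl groups and the hydrogen H6. Two carbons therefore lie between C5 and C6 along the chain. The step adds the C6-H6 bond across the carbon-oxygen double bond of the acid: H6 passes from C6 to O7, and C6 attaches to C5. The hydroxyl group on C5 stays in place, as do the methyl and hydroxyl groups on the quaternary carbon. At the saddle point the reacting atoms C5, C6, O7 and H6 form a ring of four atoms.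

The product `C[C:6]1(C)CC(C)(O)[C:5]1(O)[OH:7]` is a neutral cyclobutane: C6-C5 closes a ring of four carbons, made up of C5, C6, the methylene carbon and the quaternary carbon. C5 now bears two hydroxyl groups, one of them O7 with the former H6 on it, and C6 is a quaternary carbon with two methyl groups.

The geometries come from B3LYP-D3(BJ)/def2-SVP; the barriers, electronic energies in the gas phase, count from the minimum at the reactant end of the path. This step's barrier is 90.0 kcal/mol at B3LYP/def2-SVP and 89.1 kcal/mol at B3LYP-D3(BJ)/def2-SVP: it moves by -0.9 kcal/mol. For that change the class's median is -0.5 kcal/mol over 95 steps computed alike; eight of ten lie between -1.4 kcal/mol and 0.0 kcal/mol; this step lies inside that span. The class's median move, -0.5 kcal/mol, is small: what counts on a next step of this class computed alike is the allowance: the barrier at B3LYP/def2-SVP with the median added came within 0.9 kcal/mol of the barrier at B3LYP-D3(BJ)/def2-SVP in eight of ten or more of these steps. For this step too the sum came within the allowance: 89.5 kcal/mol, 0.4 kcal/mol from its barrier at B3LYP-D3(BJ)/def2-SVP; taken as it is, the barrier at B3LYP/def2-SVP misses that at B3LYP-D3(BJ)/def2-SVP by 0.9 kcal/mol; this step is itself among the 95 steps counted.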